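What has to be made and broken in `N#CC[S:5](=O)CC#N.FC(F)(F)[C:1](=[O:6])[O:3][OH:7]>>N#CC[S:5](=O)(CC#N)=[O:7].FC(F)(F)[C:1]([OH:6])=[O:3]`? S5-O7 forms and H7-O6 forms, while O7-H7 and O7-O3 break. As drawn, O3-C1 rises to a double bond and C1-O6 drops to a single bond. So O7 leaves O3 and ends up doubly bonded to S5, and H7 passes from O7 to O6. S5 carries two methylene groups, each with a cyano group, and these stand unchanged on both sides. As drawn, from left to right, this step is an oxidation of a sulfoxide to a sulfone by a peracid. The barrier is computed for the neutral sulfoxide and the neutral peracid in the gas phase, so it gives no rate, and this step alone does not show how a sulfoxide compares with its sulfide.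

What has to be known about this saddle point? How high does it stand above the separated molecules, and how far does that number differ from level to level? How far does the energy between the two sides differ? The saddle point and the minima on both sides were optimised at B3LYP-D3(BJ)/def2-SVP in gas phase, and every other level here is a single point on those geometries.

One convention comes ahead of any energy: unless something else is named, an energy here is an electronic energy at B3LYP-D3(BJ)/def2-SVP in the gas phase and a barrier is counted from the separated molecules. For the geometry's own treatment, the calculation gives a barrier of 8.5 kcal/mol in electronic energy above the separated molecules at B3LYP-D3(BJ)/def2-SVP in the gas phase. Can a reader quote that one number and stop? Take the structures as they stand and ask what each further level gives. The first single point yields a barrier of 11.8 kcal/mol in electronic energy above the separated molecules at B3LYP/6-31G(d)//B3LYP-D3(BJ)/def2-SVP in the gas phase. The next three levels share one functional across three basis sets. The first of them returns a barrier of 22.5 kcal/mol in electronic energy above the separated molecules at M06-2X/6-31G(d)//B3LYP-D3(BJ)/def2-SVP in the gas phase. The second returns a barrier of 22.0 kcal/mol in electronic energy above the separated molecules at M06-2X/6-311+G(d,p)//B3LYP-D3(BJ)/def2-SVP in the gas phase. The third returns a barrier of 23.3 kcal/mol in electronic energy above the separated molecules at M06-2X/def2-TZVP//B3LYP-D3(BJ)/def2-SVP in the gas phase. One further functional remains to be asked, and it brings a barrier of 19.4 kcal/mol in electronic energy above the separated molecules at ωB97X-D/def2-TZVP//B3LYP-D3(BJ)/def2-SVP in the gas phase.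

Now the two ends of the step, with the question put again for each level. The starting value is a -52.2 kcal/mol reaction energy in electronic energy between the separate, relaxed molecules of the two sides at B3LYP-D3(BJ)/def2-SVP in the gas phase. The first single point brings a -52.6 kcal/mol reaction energy in electronic energy between the separate, relaxed molecules of the two sides at B3LYP/6-31G(d)//B3LYP-D3(BJ)/def2-SVP in the gas phase. The three levels that share a functional bring, in turn, a -56.1 kcal/mol reaction energy in electronic energy between the separate, relaxed molecules of the two sides at M06-2X/6-31G(d)//B3LYP-D3(BJ)/def2-SVP in the gas phase, a -55.7 kcal/mol reaction energy in electronic energy between the separate, relaxed molecules of the two sides at M06-2X/6-311+G(d,p)//B3LYP-D3(BJ)/def2-SVP in the gas phase and a -68.8 kcal/mol reaction energy in electronic energy between the separate, relaxed molecules of the two sides at M06-2X/def2-TZVP//B3LYP-D3(BJ)/def2-SVP in the gas phase. The row closes with a -71.0 kcal/mol reaction energy in electronic energy between the separate, relaxed molecules of the two sides at ωB97X-D/def2-TZVP//B3LYP-D3(BJ)/def2-SVP in the gas phase.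

One question is left: what separates each barrier from the one at the geometry's own level? Take the levels in the order used above. For the first single point, going from B3LYP-D3(BJ)/def2-SVP to B3LYP/6-31G(d)//B3LYP-D3(BJ)/def2-SVP, in electronic energy in the gas phase, raises the barrier, counted from the separated molecules, by 3.3 kcal/mol. Turning to the shared functional, going from B3LYP-D3(BJ)/def2-SVP to M06-2X/6-31G(d)//B3LYP-D3(BJ)/def2-SVP, in electronic energy in the gas phase, raises the barrier, counted from the separated molecules, by 14.0 kcal/mol. With its second basis set, going from B3LYP-D3(BJ)/def2-SVP to M06-2X/6-311+G(d,p)//B3LYP-D3(BJ)/def2-SVP, in electronic energy in the gas phase, raises the barrier, counted from the separated molecules, by 13.5 kcal/mol. With its third, going from B3LYP-D3(BJ)/def2-SVP to M06-2X/def2-TZVP//B3LYP-D3(BJ)/def2-SVP, in electronic energy in the gas phase, raises the barrier, counted from the separated molecules, by 14.8 kcal/mol. For the remaining functional, going from B3LYP-D3(BJ)/def2-SVP to ωB97X-D/def2-TZVP//B3LYP-D3(BJ)/def2-SVP, in electronic energy in the gas phase, raises the barrier, counted from the separated molecules, by 10.9 kcal/mol.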